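`C[C:3]1=[C:8](Oc2ccccc2)[C@H:1]2CC[C@@H:2]1[C:9]2=[O:4]`

A phenoxy group on C8 and a methyl group on C3 stand at the two ends of the ring double bond in the reaction `C[C:3]1=[C:8](Oc2ccccc2)[C@H:1]2CC[C@@H:2]1[C:9]2=[O:4]>>C[C:3]1=[CH:2]CC[CH:1]=[C:8]1Oc1ccccc1.[C-:9]#[O+:4]`. As drawn, from left to right, this step is a cheletropic loss of carbon monoxide from a cyclic ketone to a diene. C8 is joined to the bridgehead carbon C1, and C3 is joined to the bridgehead carbon C2. C1 and C2 each carry one hydrogen and one methylene carbon, and the two methylene carbons are bonded to each other. The carbonyl carbon C9 forms a one-atom bridge between C1 and C2, and O4 is doubly bonded to it. The reactant `C[C:3]1=[C:8](Oc2ccccc2)[C@H:1]2CC[C@@H:2]1[C:9]2=[O:4]` is thus a bicyclic ketone: a six-membered ring of C1, C8, C3, C2 and the two methylene carbons, spanned across C1 and C2 by C9. Two five-membered rings share C9, one running through C8 and C3, the other through the two methylene carbons. The phenyl ring is attached to C8 through the ether oxygen. Two bonds break, C1-C9 and C2-C9, and these are the only bonds that join C9 to the carbon skeleton. C9 and O4 depart as the separate molecule `[C-:9]#[O+:4]`, drawn with a triple bond, a formal negative charge on C9 and a formal positive charge on O4. In the ring, C1-C8 and C3-C2 each rise to a double bond, and C8-C3 drops to a single bond. The new molecule `C[C:3]1=[CH:2]CC[CH:1]=[C:8]1Oc1ccccc1` is a six-membered ring with no bridge, in which C1 and C2 each bear one hydrogen and one methylene neighbour, while C8 keeps the phenoxy group and C3 the methyl group. Barriers from the reactant at its lowest located minimum, in electronic energy, in the gas phase, on geometries optimised at B3LYP-D3(BJ)/def2-SVP. This step's barrier is 34.6 kcal/mol at M06-2X/def2-TZVP and 37.2 kcal/mol at ωB97M-V/def2-TZVP: it moves by +2.6 kcal/mol. Eight of ten of the 378 steps of its class computed alike show a move between +2.0 kcal/mol and +2.7 kcal/mol, with a median of +2.4 kcal/mol: this step lies inside that span. A next step of this class computed alike: its barrier at M06-2X/def2-TZVP plus the class's median, give or take 0.4 kcal/mol, is what to expect at ωB97M-V/def2-TZVP: it held in eight of ten or more of these steps. Held against this step: the sum, 37.0 kcal/mol, lies 0.2 kcal/mol from the barrier at ωB97M-V/def2-TZVP, 37.2 kcal/mol: inside the allowance.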